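Faced with `c1ccccc1C/[N+](=C/c1[c:9](nc2c(ccc(c2c1)OC)OC)[Cl:7])[O-].[c:8]1(ccc(cc1)F)[O-:2]>>c1[c:8]([O:2][c:9]2c(/C=[N+](\[O-])Cc3ccccc3)cc3c(n2)c(OC)ccc3OC)ccc(F)c1.[Cl-:7]`, the forecaster thought that the ring nitrogen next to C9 could take up negative charge. It reasoned that the neighbouring nitrone should add further stabilisation to the developing anionic ring. The forecaster reasoned that the two methoxy groups are remote and should deactivate C9 only slightly.

The step is an attack by an anion on a halogen-bearing aromatic carbon. As drawn, C9-O2 forms and C9-Cl7 breaks, and Cl7 leaves as chloride. O2 stays bonded to C8 on both sides of the arrow.

The forecaster pictured the two partners strongly bound in the gas phase. It reasoned that this binding must be partly given up to reach C9, which should raise the barrier. The forecaster thought that charge spreading at the saddle point would offset some of that cost. It guessed a value for the barrier from that balance. The forecaster reasoned that the stronger carbon-oxygen bond and the more stable chloride should favour the products. It judged that the transition state should be fairly central. The forming C9-O2 bond should be clearly longer than a normal aryl ether bond. The C9-Cl7 bond should be stretched moderately beyond its usual length.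

Now for the calculated picture, one item at a time. A neural network potential named OrbMol v2 gave both geometries and energies. For everything below, gas-phase electronic energy is meant, counted from the complex of both partners.

The price of getting to the saddle point comes to a barrier of 16.9 kcal/mol. The blind forecast of 15.0 kcal/mol for the barrier turned out 1.9 kcal/mol too low. Across the whole step the calculation shows a reaction energy of -28.0 kcal/mol between the two end minima, where the products stay together as one complex. The barrier counts from one conformer and arrangement of the partners, and a lower one is not ruled out.

A chemist then wants to look at the bonds and at where the charge sits. For those numbers, charges and Wiberg bond orders stem from GFN2-xTB. Looking at the incoming partner, the 4-fluorophenoxide has given up electron density at the transition state. On the other side, the substrate has taken up electron density at the transition state.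

Take the new bond to oxygen next. The product carries C9-O2 of length 1.34 Å at the product end of the path, while the saddle point carries C9-O2 measuring 1.80 Å in the transition state. The forecast of 1.85 Å for C9-O2 came out 0.05 Å too long. The same structure has a bond order of 0.48 for C9-O2, and beside it stands a bond order of 1.18 for C8-O2.

That leaves the bond to chlorine. The saddle point has a bond order of 0.87 for C9-Cl7. In the geometries, the reactant carries a C9-Cl7 length of 1.75 Å at the start of the path, and the saddle point carries C9-Cl7 of length 1.81 Å at the transition state. The forecast of 2.10 Å for C9-Cl7 turned out 0.29 Å too long. The potential imitates ωB97M-V/def2-TZVPD. A correction fitted to DFT on related steps lowered the energy of the saddle point by three tenths of a kcal/mol.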